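Student: For `Cl[C:5]1=[CH:1]C[CH:6]=[CH:4]1.C/[N:9]=[CH:2]/c1ccoc1>>C[N:9]1[C@@H:1]2C[C@@H:6]([CH:4]=[C:5]2Cl)[C@H:2]1c1ccoc1`, how high is the barrier, how long are the two new bonds at the transition state, and what kind of transition state is it?

Tutor: The forecaster's first thought on seeing the structures was that the five-membered ring with its two double bonds would take up the carbon-nitrogen double bond of the other molecule across C1 and C6. As drawn, from left to right, this step is a hetero-Diels-Alder reaction of a diene with a heterodienophile. Partner A is `Cl[C:5]1=[CH:1]C[CH:6]=[CH:4]1`, which bears C1, C4, C5 and C6, and partner B is `C/[N:9]=[CH:2]/c1ccoc1`, which bears C2 and N9.

Let us read the drawing slowly. Partner A carries its chlorine on C5, the carbon joined to both C1 and C4, and its one methylene carbon stands between C1 and C6. Partner B carries a methyl group on N9 and the furyl group on C2. Two bonds form, C6-C2 and C1-N9. In the product, C4-C5 rises to a double bond, while C6-C4, C5-C1 and C2-N9 each drop to a single bond. The chlorine stays on C5 throughout. The path here is the endo one, and the reacting atoms form a ring of six atoms at its transition state.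

Next comes what the forecaster reasoned from those structures alone. The forecaster assumed that partner A would already hold its diene in the shape the reaction needs. The forecaster reasoned that partner B would carry nothing to activate it, and it thought the reaction would be an ordinary thermal one. It reasoned that the free-energy cost would come chiefly from bringing two molecules into one. From these points the forecaster guessed a figure for the barrier.

For the two new bonds the forecaster expected different lengths. The forecaster reasoned that nitrogen was the more electronegative atom and that the chlorine next to C1 would make C1 electron-poor, though the latter is probably mistaken, since chlorine on C5 is a weak π donor towards C1. It concluded that C1-N9 would be the less developed bond. The forecaster argued that C6-C2 would be the more advanced bond, since C2 should bear the larger coefficient in the lowest empty orbital. It guessed a length for each, with C1-N9 the longer of the two.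

The forecaster judged that partner A and partner B would be only partly pyramidalised at the transition state. It concluded that the transition state would be early.

Now to the calculation, taking the geometry before the energies. The path runs in one stage. The optimised saddle point has a C6-C2 distance of 2.40 Å at the transition state. The forecast of 2.20 Å for C6-C2 proved 0.20 Å too short. Across the ring, the same structure has a C1-N9 distance of 1.88 Å. The forecast of 2.40 Å for C1-N9 proved 0.52 Å too long. In the finished product the calculation has a C6-C2 distance of 1.58 Å at the product end of the path and a C1-N9 distance of 1.49 Å.

How far have the bonds come, then? Bond orders are Wiberg bond orders in the IAO basis and charges are IAO charges, at B3LYP-D3(BJ)/def2-SVP. On those terms the saddle point has a C6-C2 bond order of 0.31 at the transition state and a C1-N9 bond order of 0.53. Around them, the carbon chain of the old diene shows a C4-C5 bond order of 1.43, a C6-C4 bond order of 1.42 and a C5-C1 bond order of 1.28. Partner B's own link shows a C2-N9 bond order of 1.39. Expressed as progress, C6-C2 stands at 33% of its change in bond order, and C1-N9 stands at 55% of its change in bond order. The forecast that C6-C2 would be the more advanced bond does not hold: C1-N9 is ahead. The two forming bonds have made 44% of their change in bond order on average. The blind forecast that the transition state would be early does not hold: this is a central transition state.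

Charge moves between the partners as well: partner A has given up 0.06 e of charge at the transition state, and partner B has taken up 0.06 e of charge at the transition state.

That leaves the energies. What follows is free energy (harmonic, 1 atm) at ωB97M-V/def2-TZVP on geometries from B3LYP-D3(BJ)/def2-SVP in the gas phase, with each barrier counted from the separated molecules, wherever nothing else is named. Each partner has to change its shape to reach the saddle point. For partner A the calculation needs 23.1 kcal/mol of electronic energy to distort partner A into its transition-state shape at B3LYP-D3(BJ)/def2-SVP in the gas phase. Partner B asks for 12.2 kcal/mol of electronic energy to distort partner B into its transition-state shape at B3LYP-D3(BJ)/def2-SVP in the gas phase. Between the two stands an electronic interaction energy of -14.0 kcal/mol between the two distorted partners at the transition state at B3LYP-D3(BJ)/def2-SVP in the gas phase. For the step itself the calculation arrives at a barrier that comes to 21.4 kcal/mol in electronic energy above the separated molecules at B3LYP-D3(BJ)/def2-SVP in the gas phase. Across the reaction as a whole stands a reaction energy that comes to 3.4 kcal/mol in free energy (harmonic, 1 atm) between the separate, relaxed molecules of the two sides at ωB97M-V/def2-TZVP//B3LYP-D3(BJ)/def2-SVP in the gas phase. The height you asked about is a barrier that comes to 42.7 kcal/mol in free energy (harmonic, 1 atm) above the separated molecules at ωB97M-V/def2-TZVP//B3LYP-D3(BJ)/def2-SVP in the gas phase. The blind forecast of 25.0 kcal/mol for the barrier in free energy (harmonic, 1 atm) above the separated molecules at ωB97M-V/def2-TZVP//B3LYP-D3(BJ)/def2-SVP in the gas phase proved 17.7 kcal/mol too low.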